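`CC[C:8]#[N+:3][O-:7].C[C:4]1=[CH:6]C1`

As drawn, both reactions join a nitrile oxide to the ring double bond of `C[C:4]1=[CH:6]C1`. Two bonds form: C8-C6, from the carbon of the dipole to the ring carbon that bears hydrogen, and O7-C4, from the oxygen of the dipole to the ring carbon that bears the methyl group. C6-C4 drops to a single bond, C8-N3 drops to a double bond, and a five-membered ring appears fused to the three-membered one. The two reactions differ in one group, and it stands on a reacting atom: C8 carries ethyl in `CC[C:8]#[N+:3][O-:7]` and trifluoromethyl in `[O-][N+]#CC(F)(F)F`. Nothing else in the structures differs.

From these structures the forecaster reasoned that the main orbital interaction would run from the filled pi orbital of the alkene into the empty pi orbital of the dipole. A trifluoromethyl group on C8 should pull that empty orbital down and tighten the gap to the filled one. An ethyl group was thought to raise the orbitals of the dipole slightly. The forecaster expected the trifluoromethyl member to have the lower barrier, and it reasoned that the gap would be clear because the group would pull strongly from its place on a reacting atom.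

Energies are given in electronic energy at ωB97M-V/def2-TZVP//B3LYP-D3(BJ)/def2-SVP in the gas phase, unless something else is named, and a barrier is counted from the separated molecules. On the direction, the blind forecast that the trifluoromethyl member would have the lower barrier holds: the barrier in electronic energy above the separated molecules at ωB97M-V/def2-TZVP//B3LYP-D3(BJ)/def2-SVP in the gas phase for the ethyl member, 10.0 kcal/mol, is higher than that for the trifluoromethyl member, 8.3 kcal/mol. The blind forecast of 3.0 kcal/mol for the gap by which the trifluoromethyl member would lie below the other, both barriers taken in electronic energy above the separated molecules at ωB97M-V/def2-TZVP//B3LYP-D3(BJ)/def2-SVP in the gas phase, came out 1.3 kcal/mol too large, which counts as a hit. Read from the ethyl member to the trifluoromethyl member, the barrier in electronic energy above the separated molecules at ωB97M-V/def2-TZVP//B3LYP-D3(BJ)/def2-SVP in the gas phase of the trifluoromethyl member lies 1.7 kcal/mol below that of the ethyl member. For comparison, the barrier in electronic energy above the separated molecules at B3LYP-D3(BJ)/def2-SVP in the gas phase for the ethyl member, 6.0 kcal/mol, is higher than that for the trifluoromethyl member, 3.8 kcal/mol.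

Turning to the transition states, the charges are IAO charges and the bond orders are of Wiberg's kind, in the IAO basis, at B3LYP-D3(BJ)/def2-SVP. The transition state is early in both members. The two members are about the same in the mean share of their change in bond order that the two forming bonds have made, the charge on C6 and the charge on C4, all at the transition state. The account of what differs begins at C8, the atom that carries the varied group. Here the charge on C8 at the transition state of the trifluoromethyl member, -0.06 e, is more negative than that at the transition state of the ethyl member, 0.03 e. How evenly the two forming bonds develop comes next, and the synchronicity at the transition state of the ethyl member, 0.85, is larger than that at the transition state of the trifluoromethyl member, 0.78. Where the step ends is the next question for the pair: the reaction energy in electronic energy between the separate, relaxed molecules of the two sides at ωB97M-V/def2-TZVP//B3LYP-D3(BJ)/def2-SVP in the gas phase for the trifluoromethyl member, -82.0 kcal/mol, is lower than that for the ethyl member, -74.2 kcal/mol. The oxygen end of the dipole remains, and at O7 the charge on O7 at the transition state of the ethyl member, -0.34 e, is more negative than that at the transition state of the trifluoromethyl member, -0.29 e. Does this charge go along with the barrier in this pair?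

In this pair the lower barrier in electronic energy above the separated molecules at ωB97M-V/def2-TZVP//B3LYP-D3(BJ)/def2-SVP in the gas phase goes with the less negative charge on O7 at the transition state.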